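`C[C@H:9]1[CH:3]=[C:6](C=O)[CH2:1][C:5]1=[O:7]>>C/[CH:9]=[CH:3]/[C:6](C=O)=[CH2:1].[C-:5]#[O+:7]`

`C[C@H:9]1[CH:3]=[C:6](c2ccncc2)[CH2:1][C:5]1=[O:7]>>C/[CH:9]=[CH:3]/[C:6](c1ccncc1)=[CH2:1].[C-:5]#[O+:7]`

Each of the two reactions drawn here, read from left to right, is a cheletropic loss of carbon monoxide from a cyclic ketone to a diene.

The formyl member and the 4-pyridyl member differ in the group on C6 alone: a formyl group in the formyl member, a 4-pyridyl ring in the 4-pyridyl member. Each reactant is a five-membered cyclic ketone with one double bond in the ring. The ring runs from the carbonyl carbon C5 through C9, a stereocentre that bears a methyl group, to C3, then C6, then the methylene carbon C1, and back to C5. C3 and C6 share the ring double bond, and O7 is the carbonyl oxygen on C5. In both reactions two bonds break, C9-C5 and C1-C5, and C5 departs with O7 as carbon monoxide, drawn with a triple bond between them. C9-C3 rises to a double bond, C6-C1 rises to a double bond, and C3-C6 drops to a single bond. The varied group therefore sits on an atom that loses no bond and gains no new neighbour, but whose two ring bonds change order, and C6 is bonded directly to C1, one end of a breaking bond. The second product is an open-chain diene running from C9 through C3 and C6 to C1, with the methyl group on C9 and the varied group on C6.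

Every barrier below is an electronic energy at B3LYP-D3(BJ)/def2-SVP; which barrier is the lower is said only for gaps over 1.0 kcal/mol; the two barriers have the same kind of zero: the reactant at its lowest located minimum; both media use one set of geometries, optimised in the gas phase.

For the formyl member the barrier in the gas phase is 49.6 kcal/mol, for the 4-pyridyl member it is 52.6 kcal/mol; between the two lies a gap of 3.0 kcal/mol, the formyl member being the lower.

In a conductor-like polarizable continuum model of toluene, the formyl member has a barrier of 50.6 kcal/mol and the 4-pyridyl member one of 53.8 kcal/mol; the formyl member's is the lower by 3.2 kcal/mol.

The change from the gas phase to the conductor-like model of toluene moves the formyl member's barrier by +1.0 kcal/mol and the 4-pyridyl member's by +1.2 kcal/mol; with its sign, as the 4-pyridyl member's barrier less the formyl member's, the gap reads +3.0 kcal/mol and then +3.2 kcal/mol: a move of 0.2 kcal/mol.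

Among 320 counted pairs that 264 reactions of the class form, a gap moves by 0.1 kcal/mol in the median where a barrier moves by 1.1 kcal/mol (sizes alone), and by 0.3 kcal/mol or less in eight pairs of ten; where the gap is called in the gas phase, in 131 pairs, the order holds in the conductor-like model of toluene in 122, turns in none and is too close to call in 9; the class's count takes in this pair too.

With a further pair of the class in view, what the gap is in the gas phase serves as the estimate in the conductor-like model of toluene, and eight of ten stay within 0.3 kcal/mol of that; against a gap's 0.1 kcal/mol, a barrier's own median move is 1.1 kcal/mol: twice as much or more; what is counted is what the change of medium does to a pair's gap, not the error of the continuum model.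

With 0.2 kcal/mol, the move of this pair's gap lies within the allowance of 0.3 kcal/mol; and the order stands: the lower barrier is the formyl member's in the gas phase and in the conductor-like model of toluene.

How often such an estimate holds was counted on some computed cases of the class; for further cases it may hold less often.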